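Student: How high is the barrier for this step, and how can a single saddle point carry several numbers?

Tutor: Begin with the bonds in `c12[n:2]cnc(c2cnn1[C@H]1[C@@H]([C@H](O)C=C1)O)N.c1([CH2:7][Br:5])ccc(cc1)F>>C1=C[C@@H](n2c3c(cn2)c(nc[n+:2]3[CH2:7]c2ccc(F)cc2)N)[C@@H]([C@@H]1O)O.[Br-:5]`: N2-C7 forms and C7-Br5 breaks. The change drawn is a halide displacement at carbon by the ring nitrogen of a pyridine-type ring. Now read the drawing. In the fluorobenzyl bromide, C7 is a methylene carbon that carries Br5 and the fluorinated benzene ring. In the substrate, N2 is a ring nitrogen bonded to two ring carbons. In the products, N2 carries C7 and a formal positive charge, and Br5 stands apart as bromide.

Three questions are open. How high does the saddle point of this step lie? Which kind of energy is being quoted? From which zero is it counted?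

A first number needs a convention: numbers mean gas-phase electronic energy, counted from the separated molecules, unless said otherwise. The source of both geometries and energies is a neural network potential, OrbMol v2. On that footing, the saddle point of this step has a 26.9 kcal/mol barrier, in electronic energy, above the separated molecules. The path began from a single initial conformer.

Next comes the kind of energy. The treatment of low modes after Grimme gives each vibration an entropy between that of a harmonic oscillator and that of a free rotor, the softer vibrations lying nearer the rotor, while zero-point energy and enthalpy stay harmonic. With that treatment in place, the barrier measured from the separate molecules goes up by 14.5 kcal/mol as free energy (low modes treated after Grimme, at 298 K and 1 atm) replaces electronic energy. The saddle point now carries a 41.4 kcal/mol barrier, in free energy, above the separated molecules.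

Now take the zero. From where is the barrier counted? The two molecules can be taken apart, or they can be taken as a pair in contact. The electronic barrier is 7.7 kcal/mol higher from the complex of the two partners than from the isolated molecules. The saddle point then carries a 34.6 kcal/mol barrier, in electronic energy, above the two partners' complex. Turning to free energy with the pair as the zero, the same saddle point has a 35.0 kcal/mol barrier, in free energy, above the partners' complex. The potential was built to copy ωB97M-V in def2-TZVPD.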